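Student: How high is the barrier when this enol splits off formic acid through a four-membered ring, and how closely can one judge it from the drawing alone?

Tutor: Let us begin with what the forecaster had to hand. It saw the drawn structures, the list of bonds that change, the method and the medium, and it saw no number from the calculation. The reaction is `C/[C:3]([OH:2])=[C:7](\N)[CH:1]=O>>C[C:3]#[C:7]N.O=[CH:1][OH:2]`. In the reactant `C/[C:3]([OH:2])=[C:7](\N)[CH:1]=O`, C3 carries a methyl group and the hydroxyl oxygen O2, and C3 is doubly bonded to C7. C7 carries an amino group and the formyl carbon C1. On the product side stand two molecules, `C[C:3]#[C:7]N` and `O=[CH:1][OH:2]`. Setting the two sides next to each other, C1-O2 forms, C7-C1 breaks and C3-O2 breaks. The four reacting atoms C3, O2, C1 and C7 make up a ring of four atoms at the transition state.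

From this the forecaster reasoned toward a barrier. It reasoned that orbitals in a ring of four atoms would overlap poorly. The forecaster argued that the conjugated enol and aldehyde system would be given up for an alkyne, which it thought to be a costly group even with the amino group beside it. The forecaster thought the amino group on C7 would help somewhat as the bond to C1 is lost, and it expected only slight help from the methyl group on C3. On the lengths, the forecaster reasoned that attack of an oxygen on a carbonyl carbon would begin from a distance, so it expected a long C1-O2 contact at the saddle point. It expected C7-C1 to be stretched but still partly held. The forecaster judged that bond making and bond breaking would be about equally advanced, so it guessed a central transition state.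

Now the geometry of the saddle point itself. The calculation gives C1-O2 at 1.59 Å and C7-C1 at 1.67 Å and C3-O2 at 2.05 Å at the transition state. For what follows, the bond orders are of Wiberg's kind, in the IAO basis and the charges are IAO charges, at B3LYP-D3(BJ)/def2-SVP on the data set's geometries. The ring bonds show a C1-O2 bond order of 0.68 at the transition state, a C7-C1 bond order of 0.67 and a C3-O2 bond order of 0.29. The bond between the two carbons that become the alkyne shows a C3-C7 bond order of 1.92. On how far each has come: C1-O2 has made 61% of its change in bond order, and C7-C1 has made 37% of its change in bond order. For the third bond, C3-O2 has made 72% of its change in bond order. Across the ring, on average the three forming and breaking bonds stand at 57% of their change in bond order, and the calculation gives a synchronicity of 0.82 at the transition state. The oxygen being handed over carries a charge of -0.55 e on O2 at the transition state, and the carbon receiving it carries a charge of 0.34 e on C1.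

Next the energies, and a word on convention comes with them: energies are given in electronic energy at B3LYP-D3/TZVP in the gas phase, unless something else is named, and a barrier is counted from the reactant as the data set optimised it on its own. The energies are the RGD1 data set's own, at B3LYP-D3/TZVP; the set assigned the saddle point to this reaction with a trained classifier and reports no path followed from it at a DFT level; bond orders and charges are ours, at B3LYP-D3(BJ)/def2-SVP on the data set's geometries. For the climb the calculation gives a 74.7 kcal/mol barrier in electronic energy at B3LYP-D3/TZVP in the gas phase (above the reactant as the data set optimised it on its own). Between the two sides it gives a reaction energy of 31.4 kcal/mol in electronic energy at B3LYP-D3/TZVP in the gas phase (between the molecules of the two sides, each as the data set optimised it on its own). For the way back it gives a reverse barrier of 43.3 kcal/mol in electronic energy at B3LYP-D3/TZVP in the gas phase (above the separate products, each as the data set optimised it on its own).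

That leaves the guesses, one at a time. On the barrier: the blind forecast of 56.0 kcal/mol for the barrier in electronic energy at B3LYP-D3/TZVP in the gas phase (above the reactant as the data set optimised it on its own) came out 18.7 kcal/mol too low. On the new carbon-oxygen bond: the blind forecast of 1.95 Å for C1-O2 at the transition state came out 0.36 Å too long. On the carbon-carbon bond that breaks: the forecast of 1.85 Å for C7-C1 came out 0.18 Å too long. On the character of the saddle point: the blind forecast that the transition state would be central holds: the saddle point is central.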